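`C/[N:6]=[C:9](\c1ccccc1F)[N:5]=[N+:2]=[N-:3]`

N6-N3 has to be made, and I start from that bond in `C/[N:6]=[C:9](\c1ccccc1F)[N:5]=[N+:2]=[N-:3]>>C[n:6]1[c:9](-c2ccccc2F)[n:5][n:2][n:3]1`. Nothing has to break outright. C9-N5, N6-C9, N5-N2 and N2-N3 link the same atoms on both sides, and each of them has to be redrawn.

The step drawn here, read from left to right, is an azide-tetrazole ring closure.

I read the left side atom by atom. C9 carries the fluorophenyl group, with a double bond to N6 and a single bond to N5. N6 carries the methyl group. N5, N2 and N3 make up the azide chain, and N3 stands at its open end. N2 has a formal plus charge and N3 a formal minus charge.

Now the right side. `C[n:6]1[n:3][n:2][n:5][c:9]1-c1ccccc1F` has a five-membered ring of four nitrogens and one carbon, and it is drawn with no formal charges. The fluorophenyl group and the methyl group stay on their atoms. I trace the chain again: N6, C9, N5, N2, N3. N6 and N3 are its two ends, so the ring closes between them. Every bond I named lies on that ring.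

That is the map. I fix my terms now. What follows is electronic energy at B3LYP-D3(BJ)/def2-SVP in the gas phase wherever nothing else is named, with each barrier counted from the minimum at the reactant end of the path. The bond orders are of Wiberg's kind, in the IAO basis and the charges are IAO charges.

Now the open questions. How high is the crest on the way from one end to the other? Where on the path does it lie? What does N6-N3 look like there, and where does it reach the middle of its change? How many stages does the path have? And where does the product end stand against the reactant end?

I take the position of the crest to begin with. The transition state comes at 32% of the stretch of the path in which the bonds change, and judged by how far the bond changes have come, the transition state is early. The atoms to watch now are N6 and N3. 32% into the stretch of the path in which the bonds change, the electronic energy at B3LYP-D3(BJ)/def2-SVP in the gas phase stands at 13.4 kcal/mol above the minimum at the reactant end of the path; N6-N3 is 2.19 Å long (bond order 0.32). For the barrier itself, the calculation gives a barrier in electronic energy above the minimum at the reactant end of the path at B3LYP-D3(BJ)/def2-SVP in the gas phase that comes to 13.4 kcal/mol. Beside it I set a barrier in electronic energy above the minimum at the reactant end of the path at ωB97M-V/def2-TZVP//B3LYP-D3(BJ)/def2-SVP in the gas phase that comes to 14.0 kcal/mol.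

Now the middle of the change in N6-N3. N6-N3 reaches half of its change at 58% of the stretch of the path in which the bonds change. Then the shape of the whole path. The path has a single stage.

I turn to N6 and N3 once more, at the last point I follow. 97% into the stretch of the path in which the bonds change, the electronic energy at B3LYP-D3(BJ)/def2-SVP in the gas phase stands at 12.3 kcal/mol below the minimum at the reactant end of the path; N6-N3 is 1.43 Å long (bond order 1.13). At 97% of that stretch the path is not yet at its end: the energy there lies 5.7 kcal/mol above the minimum at the product end of the path. The step has a -18.0 kcal/mol reaction energy in electronic energy between the minima at the two ends of the path at B3LYP-D3(BJ)/def2-SVP in the gas phase.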